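The first reactant, `[NH2+]=[C-:6][OH:10]`, has a two-coordinate carbon, C6, that carries an amino-derived nitrogen drawn with a positive formal charge and a hydroxyl group, O10 with its hydrogen H10. The second, `O[C:3](=[O:2])[CH2:9][CH3:7]`, is a carboxylic acid in which the carboxyl carbon C3, doubly bonded to O2, is attached to the methylene carbon C9, and C9 bears the methyl carbon C7. The product `N[C:6](=[O:10])[CH2:9][C:3](O)([OH:2])[CH3:7]` is a single molecule. Set beside the reactants, it shows that C9-C6 forms, C3-C7 forms and O2-H10 forms, while C9-C7 breaks and O10-H10 breaks. In the product C6 is an amide carbonyl carbon, and C3 carries two hydroxyl groups and the methyl group. The reacting atoms form a ring of seven atoms at the saddle point.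

From the structures alone, the forecaster reasoned that cleaving a saturated carbon-carbon bond should cost a great deal. It reasoned further that the methyl group would have to reach over to the carboxyl carbon, so the barrier was expected to be very large. The forecaster judged the handing of a proton between two oxygens to be easy and tied to the building of the amide carbonyl. The proton was therefore expected to be roughly shared at the saddle point, with its old bond stretched. The forecaster thought the methyl transfer the hardest motion, so its new bond should be long there. The forecaster concluded that O10-H10 would be further along than C3-C7.

The energies are electronic energies at B3LYP-D3/TZVP in the gas phase, each side as the set optimised it, each molecule on its own: the energies and the saddle point come from the RGD1 data set, which assigned the saddle point to this reaction with a trained classifier and reports no path followed from it at a DFT level. Ours are the bond orders (Wiberg, IAO basis) and the IAO charges, at B3LYP-D3(BJ)/def2-SVP on the set's geometries.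

What does the seven-membered ring look like at the saddle point? The optimised structure has lengths of 2.20 Å for C9-C6 and 2.02 Å for C3-C7 and 1.60 Å for O2-H10 and 2.18 Å for C9-C7 and 1.02 Å for O10-H10 at the transition state. For the new bond of the methyl carbon, the forecast of 2.20 Å for C3-C7 was 0.18 Å too long. On the bond that holds the hydroxyl hydrogen: the forecast of 1.20 Å for O10-H10 was 0.18 Å too long. How far has each bond come? Among the carbon-carbon bonds, C9-C7 has made 66% of its change in bond order, and C3-C7 has made 37% of its change in bond order. At the transition state, C3-C7 is less advanced than C9-C7. Around the proton, O10-H10 has made 23% of its change in bond order at the transition state, and O2-H10 has made 23% of its change in bond order. C9-C7 is further along than O10-H10 at the transition state. The blind forecast that O10-H10 would be further along than C3-C7 at the transition state has the numbers leaning against it: they put C3-C7 ahead, though not by enough on every measure for a firm call. Over the whole set, the several forming and breaking bonds have made 38% of their change in bond order on average at the transition state, and the transition state is early.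

How high does this saddle point stand? The calculation finds a 51.1 kcal/mol barrier above the separate reactants. As to that height, the blind forecast of 70.0 kcal/mol for the barrier was 18.9 kcal/mol too high. The comparison of the two sides yields a reaction energy that comes to -48.1 kcal/mol. The way back faces a reverse barrier of 99.2 kcal/mol above the product. A second calculation, at the more reliable ωB97M-V/def2-TZVP//B3LYP-D3(BJ)/def2-SVP and with each molecule at its lowest located minimum, gives this step a forward barrier of 64.0 kcal/mol.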